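`O=[S:8]1(=O)[CH2:6][CH:1]=[C:2](Oc2ccccc2)[CH2:5]1`

C6-S8 and C5-S8 are the bonds to be broken, and C6-C1, C2-C5 and C1-C2 are the bonds that change their order, all of them in this one reaction: `O=[S:8]1(=O)[CH2:6][CH:1]=[C:2](Oc2ccccc2)[CH2:5]1>>O=[S:8]=O.c1ccc(O[C:2]([CH:1]=[CH2:6])=[CH2:5])cc1`.

As drawn, from left to right, this step is a cheletropic loss of sulfur dioxide from a 3-sulfolene to a diene.

What does the step start from? The reactant is `O=[S:8]1(=O)[CH2:6][CH:1]=[C:2](Oc2ccccc2)[CH2:5]1`, a single neutral molecule, and it holds a five-membered ring with a phenyl ring attached through an oxygen atom. The five-membered ring runs from S8 through C6, C1, C2 and C5 and closes back on S8. Besides its two ring carbons, S8 carries two oxygen atoms.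

What comes out of it? One molecule gives two. S8 leaves with its two oxygen atoms as `O=S=O`. The four carbons C6, C1, C2 and C5 remain joined as an open chain in `C=CC(=C)Oc1ccccc1`, the diene.

Which bonds are lost? C6-S8 breaks, and C5-S8 breaks. These are the two bonds that tie S8 to carbon, and with them the five-membered ring opens. No new bond joins two atoms that were apart in the reactant.

What happens inside the carbon chain? C6-C1 rises to a double bond. C2-C5 rises to a double bond. C1-C2 drops to a single bond. The one carbon-carbon double bond of the ring stands in the middle of the chain, and the two double bonds of the diene stand at its ends.

What sits on the reacting atoms? C2 bears the phenoxy group, the one substituent other than hydrogen on the four carbons. C1 bears one hydrogen. C5 and C6 each bear two hydrogens, and in the diene they are the two methylene ends.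

What lies next to the two bonds that break? C5 is joined to C2, the carbon with the phenoxy group. C6 is joined to C1, the carbon with the hydrogen. The phenoxy group stays on C2 in the diene, and every hydrogen stays on its carbon.

Counted from the minimum at the reactant end of the path, the energies are electronic, at B3LYP-D3(BJ)/def2-SVP in the gas phase; how far a bond has come is measured by the share made of its change in Wiberg bond order from end to end of the path. 16.3 kcal/mol up to the saddle point, -0.2 kcal/mol from end to end of the path. The saddle point in numbers: C6-S8 2.42 Å (bond order 0.30) and C5-S8 2.11 Å (bond order 0.48).

50%: so far, on the mean, the two breaking bonds have come at the saddle point; over 408 steps of the class, computed alike, the median is 54%, and the middle eight tenths run from 50% to 58%: this step lies at the lower edge of that span, within a point of its end. Cut in two at their median reaction energy, +1.1 kcal/mol, these steps stand so: the half with the lower reaction energies has its saddle points at a median of 54%, the other half at 55%: within a point of each other: in this class the two halves do not part; this step is of the half with the lower reaction energies. Three classes, computed alike and ordered by their median reaction energies, each with that median and, behind it, the median of how far the bonds have come at its saddle points: an intramolecular Diels-Alder reaction, 166 steps: -36.3 kcal/mol, 35%; a 1,3-dipolar cycloaddition of a nitrone to an alkene, 415 steps: -20.9 kcal/mol, 39%; this step's class, 408 steps: +1.1 kcal/mol, 54%. On a next step of this step's class allow for 4 points to either side of the class's median: eight of ten or more of its steps lie within that. With the geometries unchanged, a better level, ωB97M-V/def2-TZVP, gives this step a barrier of 32.1 kcal/mol and a reaction energy of +15.3 kcal/mol. In electronic energy the step is therefore uphill, not downhill. At ωB97M-V/def2-TZVP the median reaction energy for this step's class would be about +14 kcal/mol in place of +1.1 kcal/mol.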